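How far does the barrier of a step like this one shift between two kinds of calculation, and what should I allow for on the next step of its class?

Let us start with the groups on the reacting atoms, as drawn: `C[C:6](=[O:2])[CH:4]=[C:9]=[O:5].C[C:3]#[CH:1]>>C[c:6]1[o:2][cH:1][c:3](C)[c:9](=[O:5])[cH:4]1`. The step drawn here, read from left to right, is a [4+2] cycloaddition of an alpha-oxoketene with an alkyne to a 4H-pyran-4-one.

Look at the alpha-oxoketene atom by atom. C6 carries a methyl group and a double bond to O2, and a single bond joins it to C4. C4 bears one hydrogen and has a double bond to C9, and C9 has a double bond to O5. So C4 stands between the two carbons that each carry an oxygen, and the chain O2, C6, C4, C9 has O2 at one end and C9 at the other. Those two end atoms are where the alkyne attaches.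

Now the alkyne. Its two carbons, joined by a triple bond, have unlike substituents: C1 bears a hydrogen, and C3 bears a methyl group.

Two bonds form, O2-C1 and C9-C3. The hydrogen-bearing alkyne carbon therefore ends up on oxygen, and the methyl-bearing one on the carbon that carries O5. Within the chain, the bonds are redrawn. C6-C4 rises to a double bond, while O2-C6 and C4-C9 each drop to a single bond. C1-C3 goes from a triple bond to a double bond.

What is new in the product is a six-membered ring containing one oxygen, O2, and five carbons. In that ring, C9 bears O5 as a carbonyl oxygen, C3 and C6 each bear a methyl group, and C1 and C4 each bear a hydrogen.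

On geometries from B3LYP-D3(BJ)/def2-SVP throughout: electronic energies in the gas phase, with barriers from the separated molecules. 25.9 kcal/mol at M06-2X/def2-TZVP, 25.0 kcal/mol at ωB97M-V/def2-TZVP: this step's barrier moves by -0.9 kcal/mol between the two. Of its class 47 steps are computed alike: for them that move has a median of -0.8 kcal/mol, and eight of ten lie between -1.6 kcal/mol and -0.2 kcal/mol: this step lies inside that span. A next step of this class computed alike: its barrier at M06-2X/def2-TZVP plus the class's median, give or take 0.8 kcal/mol, is what to expect at ωB97M-V/def2-TZVP: it held in eight of ten or more of these steps. Held against this step: the sum, 25.1 kcal/mol, lies 0.1 kcal/mol from the barrier at ωB97M-V/def2-TZVP, 25.0 kcal/mol: inside the allowance.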